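`ClC(Cl)(Cl)[C:9](=[NH:1])[O:8][CH2:3]/[CH:6]=[CH:4]/C1OCCO1`

N1-C4 has to be made and O8-C3 has to be broken in `ClC(Cl)(Cl)[C:9](=[NH:1])[O:8][CH2:3]/[CH:6]=[CH:4]/C1OCCO1>>ClC(Cl)(Cl)[C:9]([NH:1][C@H:4](C1OCCO1)[CH:6]=[CH2:3])=[O:8]`.

The step drawn here, read from left to right, is a [3,3]-sigmatropic rearrangement of an allylic imidate to an amide (the Overman type).

What is the reactant? It is a trichloroacetimidate. C9 carries the trichloromethyl group, a double bond to N1 and a single bond to O8, and N1 bears one hydrogen. O8 links C9 to the methylene carbon C3, the start of an allylic chain in which C3 is bonded to C6 and C6 is joined by a double bond to C4.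

What sits at the other end of that chain? C4 bears one hydrogen and a dioxolane ring, five-membered with two oxygens, attached through the ring carbon that lies between those oxygens. The C6-C4 double bond is trans as drawn, with C3 and the dioxolane ring on opposite sides of it.

Which other bonds change? C9-O8 rises to a double bond and N1-C9 drops to a single bond. C3-C6 rises to a double bond and C6-C4 drops to a single bond. At the saddle point the reacting atoms form a ring of six atoms, in a chair.

What is new in the product? It is a trichloroacetamide with a stereocentre at C4, which bears N1, the dioxolane ring, a vinyl group and one hydrogen. C3 is now the methylene end of that vinyl group.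

On geometries from B3LYP-D3(BJ)/def2-SVP throughout: electronic energies in the gas phase, with barriers from the reactant at its lowest located minimum. Between B3LYP/def2-SVP and B3LYP-D3(BJ)/def2-SVP this step's barrier moves by -4.0 kcal/mol: from 31.0 kcal/mol to 27.0 kcal/mol. Over 211 steps of the class, computed alike, that change has a median of -3.6 kcal/mol; its middle eight tenths run from -6.0 kcal/mol to -2.0 kcal/mol: this step lies inside that span. What carries over to a next step computed alike is the barrier at B3LYP/def2-SVP plus the class's median, with an allowance of 2.4 kcal/mol, as an estimate of the barrier at B3LYP-D3(BJ)/def2-SVP: in the class itself that held for eight of ten or more of the steps. With nothing added this step's barriers at B3LYP/def2-SVP and at B3LYP-D3(BJ)/def2-SVP lie 4.0 kcal/mol apart; once the median is added the distance is 0.4 kcal/mol (the sum: 27.4 kcal/mol): within the allowance. This step is not among the 211 steps counted.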